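`N#C[C:7]#[N+:9][O-:2].CO[C:1]1=[CH:3]CCCC1=O`

Groups first, straight from the drawing. C7 carries a cyano group, and N9 is its only other neighbour. C1 carries a methoxy group and is bonded to the carbonyl carbon of the ring. C3 carries one hydrogen and is bonded to a ring methylene group.

Now the two molecules, with labels: `N#C[C:7]#[N+:9][O-:2]` and `CO[C:1]1=[CH:3]CCCC1=O`. In `N#C[C:7]#[N+:9][O-:2]` the cyano group is attached to C7, C7 is triple-bonded to N9, and N9 is attached to O2. N9 has a formal positive charge and O2 a formal negative charge. The other molecule, `CO[C:1]1=[CH:3]CCCC1=O`, is a six-membered carbon ring holding one ketone group, three methylene groups and one carbon-carbon double bond. That double bond joins C1 and C3, and the methoxy group is the ring's only substituent.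

The whole step as drawn: `N#C[C:7]#[N+:9][O-:2].CO[C:1]1=[CH:3]CCCC1=O>>CO[C@:1]12C(=O)CCC[C@H:3]1[O:2][N:9]=[C:7]2C#N`. Two bonds form in this one step: C7-C1 forms, and O2-C3 forms. At the same time, C1-C3 drops to a single bond and C7-N9 drops to a double bond. At the transition state the reacting atoms C7, N9, O2, C3 and C1 form a ring of five atoms.

The product is `CO[C@]12C(=O)CCC[C@H]1ON=C2C#N`, labelled `CO[C@:1]12C(=O)CCC[C@H:3]1[O:2][N:9]=[C:7]2C#N`. It is bicyclic: a new five-membered ring, with its oxygen and nitrogen adjacent, shares an edge with the original six-membered ring. That shared edge runs between C1 and C3. The formal charges are gone. The cyano group stays on C7. The methoxy group stays on C1, which now has four non-hydrogen neighbours and remains bonded to the carbonyl carbon. C3 keeps its hydrogen and its ring methylene group.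

This reaction's class has a card, which rests on 51 reactions of our own computing; each is, as drawn, a 1,3-dipolar cycloaddition of a nitrile oxide to an alkene, and has a path that joins its two ends; all of them pair a nitrile oxide with a cyclic enone, and vary in the group on the nitrile oxide's carbon and in the group on the double-bond carbon beside the carbonyl carbon of the cyclohexenone. Energies are electronic energies at ωB97M-V/def2-TZVP//B3LYP-D3(BJ)/def2-SVP in the gas phase; a barrier counts from the separated molecules. From 8.6 kcal/mol to 14.5 kcal/mol run the middle eight tenths of the card's barriers; the median of all is 12.2 kcal/mol. With each member left out in turn, the median of the others misses its barrier by 2.0 kcal/mol on the mean and comes within two kcal/mol for 57% of them. Left out in its turn, this reaction is given 12.1 kcal/mol. Its calculated barrier is 15.2 kcal/mol. That lies over the upper end of the span of the card's middle eight tenths. At 3.1 kcal/mol too low, the estimate's miss is larger than the card's mean error of 2.0 kcal/mol. At the saddle point, for C7-C1 the card's middle eight tenths run from 2.12 Å to 2.28 Å, the card's estimate is 2.21 Å, the calculated length 2.35 Å; for O2-C3 the card's middle eight tenths run from 2.20 Å to 2.56 Å, the card's estimate is 2.33 Å, the calculated length 2.21 Å. The saddle point is early, judged by how far the bond changes have come.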